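At the reactant end of the path every bond is still as drawn on the left of this scheme, and the two molecules have yet to join: `CO[C:4](C)=[C:7]=O.COCC[CH:2]=[O:9]>>COCC[C@H:2]1[C@@:4](C)(OC)[C:7](=O)[O:9]1`.

The step drawn here, read from left to right, is a [2+2] cycloaddition of a ketene with a carbonyl compound to a beta-lactone.

What does the ketene bring to the reacting atoms? The ketene is `CO[C:4](C)=[C:7]=O`. Its C4 and C7 are joined by a double bond, and C7 carries a second double bond to an oxygen of its own. That oxygen has no label and remains a carbonyl oxygen in the product. C4 is the substituted end of the ketene: it bears a methyl group and a methoxy group, the latter attached through its oxygen.

What does the carbonyl compound bring? It is the aldehyde `COCC[CH:2]=[O:9]`. C2 and O9 are joined by a double bond. C2 bears one hydrogen and a chain of two methylene groups, and that chain ends in another methoxy group. O9 bears no further group.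

Which bonds change? Two bonds form. C4-C2 is a new bond, between the substituted end of the ketene and the aldehyde carbon. C7-O9 is a new bond, between the central carbon of the ketene and the aldehyde oxygen. C4-C7 drops to a single bond. C2-O9 drops to a single bond. Neither of these two is lost, and the drawing marks no bond as broken.

What stands at the product end of the path? The product is `COCC[C@H:2]1[C@@:4](C)(OC)[C:7](=O)[O:9]1`. It holds a four-membered ring. Going round that ring one meets C2, C4, C7 and O9, and O9 closes back on C2. C7 keeps its carbonyl oxygen. C4 is now bonded to its methyl group, its methoxy group, C7 and C2. C2 is bonded to its hydrogen, its chain, C4 and O9. Both are stereocentres, and the product is drawn with a definite configuration at each.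

How far have C4-C2 and C7-O9 come when the path crosses the saddle point of this step?

Counted from the complex of the two partners, the energies are electronic, at B3LYP-D3(BJ)/def2-SVP in the gas phase; how far a bond has come is measured by the share made of its change in Wiberg bond order from end to end of the path.

19.2 kcal/mol is the barrier, -35.2 kcal/mol the reaction energy.

At the saddle point C4-C2 measures 2.54 Å (bond order 0.27) and C7-O9 measures 1.55 Å (bond order 0.68).

The 342 steps of its class, computed alike, have a median of 34% for how far the two forming bonds have come at the saddle point, and eight of ten lie between 29% and 41%; here it is 46% on the mean: this step lies over the upper end of that span.

Cut in two at their median reaction energy, -30.7 kcal/mol, these steps part so: the more downhill half has its saddle points at a median of 32%, the other half at 36%: 4 points apart, the more downhill half the less far along, but step by step the tie is weak (a correlation of +0.33 between reaction energy and progress; under +0.50): in this class the two halves do not part clearly; this step is of the more downhill half.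

Over 87 classes computed alike the classes' saddle points lie at a median of 27% in the most downhill third of the classes, by their median reaction energies (-107.9 kcal/mol to -31.5 kcal/mol), of 39% in the middle third and of 51% in the third at the uphill end (-9.5 kcal/mol to +39.7 kcal/mol); this step's class, at -30.7 kcal/mol, stands in the middle third; for related steps textbooks know this direction, the more downhill the earlier the saddle point, as the Hammond postulate.

In this step's class the bonds have come within 7 points of the class's median in eight of ten or more of the steps: so much to allow for on a next step of the class.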